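In `CC(C)=[C:3](N)[CH:6](N)[C-:5]=[NH2+:7]>>CC(C)=[C:3](N)/[C:5]([NH2:7])=[CH:6]/N` the bond to be made is C3-C5 and the bond to be broken is C3-C6. The class of this step gathers steps that start from one molecule, drawn from a public data set and recomputed at one level, in each of which, as here, a carbon-carbon bond forms, a carbon-carbon bond breaks, a carbon-carbon single bond becomes a double bond and a carbon-nitrogen double bond becomes a single bond. The class takes in which changing bonds share an atom and leaves out all else in a structure; in size the members go up to 9 non-hydrogen atoms. The reactant is a neutral molecule drawn with two formal charges: a negative charge on C5 and a positive charge on N7, the two atoms joined by a double bond. C5 carries no hydrogen, and its one other neighbour is C6. C6 is a saturated carbon with one hydrogen and an amino group, and it links C5 to C3. C3 is an alkene carbon: it bears another amino group and is double-bonded to a carbon that carries two methyl groups. C3 and C5 are both attached to C6 and not to each other, so the new bond joins two neighbours of one atom. In the same step C3-C6 breaks, C5-N7 drops to a single bond and C5-C6 rises to a double bond. Three of the four labelled atoms form a ring at the saddle point, and the other labelled atom lies outside it. The product is a diene drawn without formal charges, and its new bonds are C3-C5 and the double bond C5-C6. C5 now bears C3 and the amino group of N7, C6 bears its hydrogen and amino group, and C3 has C5 where it had C6. In this class one molecule passes through the saddle point; its barriers here are measured from the minimum at the reactant end of the path, at B3LYP-D3(BJ)/def2-SVP, on that level's own geometries and harmonic frequencies, the gas ideal at 1 atm, 298.15 K. Zero-point energy, thermal enthalpy and entropy all change on the way up; the first two changes, and minus the temperature times the third, make the electronic barrier a free energy of activation. In electronic energy the barrier is 25.1 kcal/mol, in free energy 24.3 kcal/mol: this step's correction comes to -0.8 kcal/mol. Four in five of 114 counted steps of the class show a correction from -2.2 kcal/mol to -0.5 kcal/mol, median -1.3 kcal/mol; this step's correction lies inside that range. With only the electronic barrier of a further step in hand: take off 1.3 kcal/mol, keep 0.9 kcal/mol as margin; at least four of five counted steps lay inside. Here: 25.1 kcal/mol less 1.3 kcal/mol leaves 23.8 kcal/mol, against 24.3 kcal/mol computed: 0.5 kcal/mol apart, inside the margin.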